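`CC(C)(C)[C:6]1=[CH:2][CH2:3][S:1](=O)(=O)[CH2:8][CH:10]=[CH:9]1>>CC(C)(C)/[C:6]([CH:2]=[CH2:3])=[CH:9]/[CH:10]=[CH2:8].O=[S:1]=O`

`N#C[C:6]1=[CH:2][CH2:3][S:1](=O)(=O)[CH2:8][CH:10]=[CH:9]1>>N#C/[C:6]([CH:2]=[CH2:3])=[CH:9]/[CH:10]=[CH2:8].O=[S:1]=O`

One class holds both reactions shown: taken from left to right as drawn, either one is a cheletropic loss of sulfur dioxide from a 2,7-dihydrothiepine 1,1-dioxide to a hexa-1,3,5-triene whose middle double bond is cis along the chain.

The one change between the two structures is the group on C6: tert-butyl in the tert-butyl member, cyano in the cyano member. On the left of each reaction stands one molecule, a seven-membered ring that holds a sulfur bearing two oxygens. Its ring atoms, taken in turn, are S1, C3, C2, C6, C9, C10 and C8, with double bonds between C2 and C6 and between C9 and C10. On the right stand two molecules: sulfur dioxide, which holds S1 and its two oxygens, and an open chain of the six carbons C3, C2, C6, C9, C10 and C8, with C3 and C8 as its ends. Two bonds are gone: C3-S1 breaks and C8-S1 breaks. C3-C2 rises to a double bond, C6-C9 rises to a double bond, and C10-C8 rises to a double bond. C2-C6 drops to a single bond, and C9-C10 drops to a single bond. On each side the changed group sits on C6, the atom shared by C2-C6 and C6-C9. C6 is two bonds from C3 and three bonds from C8, and S1 is three bonds from C6 by way of C3.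

At neither level is a structure relaxed again: reactants and products stand as optimised at B3LYP-D3(BJ)/def2-SVP; which member has the lower, that is the more negative, reaction energy is said only for differences above 1.0 kcal/mol; only the level changes; the reaction energies stay electronic and in the gas phase; right-hand side less left-hand side, taken between the separate, relaxed molecules of the two sides: that is either member's reaction energy.

At M06-2X/def2-TZVP the tert-butyl member shows a reaction energy of 24.1 kcal/mol, the cyano member one of 16.9 kcal/mol: the cyano member is lower in reaction energy by 7.2 kcal/mol.

At ωB97M-V/def2-TZVP the reaction energy of the tert-butyl member is 23.9 kcal/mol and that of the cyano member 17.0 kcal/mol: the cyano member is lower in reaction energy by 6.9 kcal/mol.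

Run the cyano member's reaction forwards and the tert-butyl member's backwards, on paper: the energy of that exchange is the cyano member's reaction energy less the tert-butyl member's.

As the level changes, the tert-butyl member's reaction energy shifts by -0.2 kcal/mol, the cyano member's by +0.1 kcal/mol; that takes the difference from -7.2 kcal/mol to -6.9 kcal/mol: a change of 0.3 kcal/mol.

Within the class (128 counted pairs from 92 reactions), a reaction energy shifts by 0.1 kcal/mol in the median, a difference by 0.2 kcal/mol (sizes only); eight in ten differences change by 0.4 kcal/mol at most; of 71 pairs with a lower member at M06-2X/def2-TZVP, that member is still the lower at ωB97M-V/def2-TZVP in 67, the other one in none, and the call is too close in 4; this pair was itself counted.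

If a further pair from the class is to be judged, the difference at M06-2X/def2-TZVP serves as the estimate at ωB97M-V/def2-TZVP, to within 0.4 kcal/mol eight times out of ten; of the 71 ranked pairs the ranking survives in 67; here the difference is no steadier than a single reaction energy, whose median shift is 0.1 kcal/mol against 0.2 kcal/mol; what is measured is the change of level, not the error of either level.

This pair's own difference changes by 0.3 kcal/mol between the two settings, within the rule's 0.4 kcal/mol; at M06-2X/def2-TZVP as at ωB97M-V/def2-TZVP, the lower reaction energy belongs to the cyano member.

How often such an estimate holds was counted on some computed cases of the class; for further cases it may hold less often.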